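How do I walk through this step from the drawing alone: `FC(F)[C:5]#[N+:4][S-:2].C[C:1](C)=[N:3]C(F)(F)F>>C[C:1]1(C)[S:2][N:4]=[C:5](C(F)F)[N:3]1C(F)(F)F`?

Start with the bonds. C5-N3 and S2-C1 have to form, and nothing drawn breaks outright. C5-N4, drawn triple on the left, is drawn double in the product, and N3-C1, drawn double on the left, is drawn single in the product.

As drawn, from left to right, this step is a 1,3-dipolar cycloaddition of a nitrile sulfide to an imine.

Here, partner A is `FC(F)[C:5]#[N+:4][S-:2]`, which bears S2, N4 and C5, and partner B is `C[C:1](C)=[N:3]C(F)(F)F`, which bears C1 and N3. S2 and C5 are the two ends of partner A, with N4 between them, and C1 and N3 are the two atoms of the double bond of partner B. The ring closes by joining S2 to C1 and C5 to N3. The product ring has five atoms.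

Now look at what sits on the reacting atoms. C5 carries a difluoromethyl group, C1 carries two methyl groups, and N3 carries a trifluoromethyl group. That leaves some open questions. How far have the new bonds come at the saddle point? Which partner hands electrons to the other? What does it cost to get there, and where does the step end?

Take the geometry. In the calculation, the optimised saddle point has a single imaginary frequency of 314i cm-1. Its geometry shows lengths of 2.02 Å for C5-N3 and 2.84 Å for S2-C1 at the transition state. On the product side, the same atoms stand at C5-N3 at 1.41 Å at the product end of the path and S2-C1 at 1.88 Å.

How far has each bond come? By bond order is meant the Wiberg bond order in the IAO basis, by charge the IAO charge, at B3LYP-D3(BJ)/def2-SVP. With that settled, the bond order of C5-N3 at the transition state, 0.34, is larger than that of S2-C1, 0.22. In terms of progress, C5-N3 stands at 31% of its change in bond order at the transition state, and S2-C1 stands at 24% of its change in bond order. The two drawn multiple bonds stand at C5-N4 with a bond order of 2.18 and N3-C1 with a bond order of 1.55.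

Where between reactant and product does that put the saddle point? On average the two forming bonds stand at 27% of their change in bond order, and this is an early transition state. The path runs in one stage, with a synchronicity of 0.86 at the transition state.

Which partner gives electrons? Begin with the frontier orbitals: the gap from the HOMO of partner A to the LUMO of partner B at B3LYP-D3(BJ)/def2-SVP, 5.4 eV, is smaller than the gap from the HOMO of partner B to the LUMO of partner A at B3LYP-D3(BJ)/def2-SVP, 6.3 eV. Then count the charge at the saddle point itself: partner B has given up 0.07 e of charge at the transition state, and partner A has taken up 0.07 e of charge at the transition state.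

Now for the cost of bending each partner into shape. Unless something else is named, an energy here is an electronic energy at ωB97M-V/def2-TZVP on geometries from B3LYP-D3(BJ)/def2-SVP in the gas phase, and a barrier is counted from the separated molecules. For the bending itself, the electronic distortion energy of partner B at B3LYP-D3(BJ)/def2-SVP in the gas phase, 3.3 kcal/mol, is smaller than that of partner A, 16.5 kcal/mol. Beside these costs stands an electronic interaction energy of -22.3 kcal/mol between the two distorted partners at the transition state at B3LYP-D3(BJ)/def2-SVP in the gas phase.

How high is the barrier, then? The calculation gives a barrier in electronic energy above the separated molecules at ωB97M-V/def2-TZVP//B3LYP-D3(BJ)/def2-SVP in the gas phase that comes to 3.1 kcal/mol.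

And where does the step end? It closes with a reaction energy in electronic energy between the separate, relaxed molecules of the two sides at ωB97M-V/def2-TZVP//B3LYP-D3(BJ)/def2-SVP in the gas phase that comes to -47.5 kcal/mol.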